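What happens to this molecule, bond by bond, and how high is the barrier of that step?

Start with the groups at the reacting atoms, read straight from the drawing: `CS[C:8](=[S:6])[O:3][CH2:4][CH2:5]C(=O)C(F)(F)F>>CS[C:8]([SH:6])=[O:3].O=C(C(F)(F)F)[CH:5]=[CH2:4]`.

The step drawn here, read from left to right, is a Chugaev elimination.

The reactant is one open chain. C8 bears three groups: a methylthio group, a double bond to S6 and a single bond to O3. O3 is bonded to the methylene carbon C4, and C4 is joined to C5. C5 carries two hydrogens, one of them named H5, and it also carries the carbonyl carbon of a ketone whose other substituent is a trifluoromethyl group. So a chain of atoms runs from S6 through C8, O3, C4 and C5 to H5, and the two ends of that chain are the atoms that become bonded to each other. The methylthio group, the ketone and the trifluoromethyl group stay on the same atoms on both sides of the arrow.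

Now the changes. The H5-C5 bond breaks and the H5-S6 bond forms, which moves that hydrogen from carbon to sulfur. The C4-O3 bond breaks, and this divides the reactant into two molecules. C5-C4 rises to a double bond. O3-C8 rises to a double bond, and C8-S6 drops to a single bond. At the saddle point the reacting atoms H5, S6, C8, O3, C4 and C5 form a ring of six atoms.

Two molecules result. In one, C8 keeps its methylthio group and S6 now bears a hydrogen; in the other, C4 and C5 form a vinyl group on the ketone.

Both barriers count from the reactant at its lowest located minimum, at B3LYP-D3(BJ)/def2-SVP in the gas phase, with geometries and harmonic frequencies of that level; in this class one molecule passes through the saddle point.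

Vibrations keep half a quantum each even at absolute zero: the zero-point energy; its change on the way to the saddle point goes into the barrier.

33.5 kcal/mol in electronic energy, 28.6 kcal/mol with zero-point energy: a correction of -4.9 kcal/mol.

109 reactions of the class are counted: their median correction is -4.5 kcal/mol, and four of five run from -5.2 kcal/mol to -3.6 kcal/mol.

For a further reaction of the class: its electronic barrier less 4.5 kcal/mol, margin 0.9 kcal/mol: enough in at least four of five counted reactions.

For this reaction the median correction gives 29.0 kcal/mol, the computed barrier 28.6 kcal/mol: a gap of 0.4 kcal/mol, inside the margin.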